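Start with what the drawing of the hydrogen member holds: `[CH:1]#[N+:5][O-:9].CCO[C:4]1=[CH:6]C(=O)CCC1>>CCO[C@@:4]12CCCC(=O)[C@@H:6]1[CH:1]=[N:5][O:9]2`. The ring partner, `CCO[C:4]1=[CH:6]C(=O)CCC1`, is a six-membered ring with a ketone and an ethoxy group. C4 carries the ethoxy oxygen and is doubly bonded to C6, and C6 stands next to the ketone carbon. The other partner, `[CH:1]#[N+:5][O-:9]`, has a hydrogen on C1, and C1 is triply bonded to N5, which carries O9. The bromo member uses `[O-:9][N+:5]#[C:1]Br`, with bromine on C1 in place of that hydrogen; the ring partner is unchanged.

What has to happen in each reaction? Two bonds form, C1-C6 and O9-C4, and a ring of five atoms closes through C1, N5, O9, C4 and C6. In the product, C4-C6 is a single bond and C1-N5 a double bond. The varied group stands on C1, an atom that gains a bond.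

What should bromine do there? The forecaster reasoned that bromine would lower the empty orbital of the dipole and that this would strengthen its interaction with the occupied orbital of the ring alkene. It expected bromine at the bonding carbon to bring some added size and distortion cost as well. The forecaster judged that the electronic effect would outweigh that cost. It expected the bromo member to have the lower barrier and guessed a figure for the gap. The setting, unless another is named: electronic energy, ωB97M-V/def2-TZVP//B3LYP-D3(BJ)/def2-SVP, the gas phase, with a barrier measured from the separated molecules. The order of the two barriers: the blind forecast that the bromo member would have the lower barrier holds: the barrier in electronic energy above the separated molecules at ωB97M-V/def2-TZVP//B3LYP-D3(BJ)/def2-SVP in the gas phase for the bromo member, 10.2 kcal/mol, is lower than that for the hydrogen member, 14.1 kcal/mol. The blind forecast of 1.5 kcal/mol for the gap by which the bromo member would lie below the other, both barriers taken in electronic energy above the separated molecules at ωB97M-V/def2-TZVP//B3LYP-D3(BJ)/def2-SVP in the gas phase, came out 2.4 kcal/mol too small.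

Set side by side, the barrier in electronic energy above the separated molecules at ωB97M-V/def2-TZVP//B3LYP-D3(BJ)/def2-SVP in the gas phase of the bromo member lies 3.9 kcal/mol below that of the hydrogen member. Beside these stands a second pair: the barrier in electronic energy above the separated molecules at B3LYP-D3(BJ)/def2-SVP in the gas phase for the hydrogen member, 9.7 kcal/mol, is higher than that for the bromo member, 5.0 kcal/mol.

Where does each step end? The products are `CCO[C@@:4]12CCCC(=O)[C@@H:6]1[CH:1]=[N:5][O:9]2` and `CCO[C@@:4]12CCCC(=O)[C@@H:6]1[C:1](Br)=[N:5][O:9]2`, each with the new five-membered ring fused to the six-membered one at C4 and C6. The reaction energy in electronic energy between the separate, relaxed molecules of the two sides at ωB97M-V/def2-TZVP//B3LYP-D3(BJ)/def2-SVP in the gas phase for the hydrogen member, -44.4 kcal/mol, is higher than that for the bromo member, -51.6 kcal/mol.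

Now the transition states. Bond orders are Wiberg bond orders in the IAO basis and charges are IAO charges, at B3LYP-D3(BJ)/def2-SVP. The bromine stands on C1, and the bond to ask about next is C1-C6, the new bond at that carbon. C1-C6 at the transition state of the hydrogen member, 2.15 Å, is shorter than that bond at the transition state of the bromo member, 2.24 Å. The other new bond, O9-C4, joins the oxygen end of the dipole to the carbon with the ethoxy group. The charges on the reacting atoms belong to the same question. The two members are about the same in the O9-C4 distance, the charge on C1, the charge on O9, the charge on C6 and the charge on C4, all at the transition state. On the position along the path, the transition state is early in both members.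

Does the C1-C6 distance at the transition state go along with the barrier in this pair?

In this pair the lower barrier in electronic energy above the separated molecules at ωB97M-V/def2-TZVP//B3LYP-D3(BJ)/def2-SVP in the gas phase goes with the longer C1-C6 distance at the transition state.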